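Question: in `C[C:5]1=[N+:6]([O-:1])CCC1.C/[CH:4]=[CH:9]/C=O>>C[C@@:5]12CCC[N:6]1[O:1][C@H:4](C)[C@H:9]2C=O`, which bonds change, between which labelled atoms, and what sits at the reacting atoms? As drawn, from left to right, this step is a 1,3-dipolar cycloaddition of a nitrone to an alkene. At C5 of the nitrone stand a methyl group and a ring methylene group, and C5 is doubly bonded to N6. N6 has a formal positive charge and carries O1, which has a formal negative charge. The ring of the nitrone has five members: C5, N6 and three methylene carbons. In the alkene, C4 bears a methyl group and one hydrogen, C9 bears a formyl group and one hydrogen, and the double bond C9-C4 is drawn trans. Two bonds form: C5-C9 joins the ring carbon of the nitrone to the alkene carbon with the formyl group, and O1-C4 joins the oxygen to the alkene carbon with the methyl group. C5-N6 drops to a single bond, and C9-C4 drops to a single bond. The product has a second five-membered ring, made of O1, C4, C9, C5 and N6, and the two rings share C5-N6. The product carries formal charge on neither N6 nor O1. C5, C4 and C9 are drawn as stereocentres. One level serves throughout, B3LYP-D3(BJ)/def2-SVP, and the energies are electronic; nothing was optimised in a solvent model: the gas-phase geometries are kept, and the energy in such a model is computed on them as they are; a barrier is counted from the separated molecules. This step's numbers are for its exo transition state. This step's barrier stands at 8.9 kcal/mol in a conductor-like polarizable continuum model of acetonitrile and at 8.8 kcal/mol in the SMD (solvation model based on density) continuum model of acetonitrile, a shift of -0.1 kcal/mol with the change of model. Across the 513 steps counted in this class, the barrier shifts by a median of -0.6 kcal/mol, in eight of ten steps by -1.0 kcal/mol to -0.1 kcal/mol; this step is one of the counted; it lies at the upper edge of that span. Where a further step of this class comes in, take 0.6 kcal/mol off the value in the conductor-like model of acetonitrile, and the result estimates that step's barrier in the SMD model of acetonitrile; the margin on that is 0.5 kcal/mol (so far does the span reach from its median); the margin is on the shift alone, not on how true either model is; with 0.5 kcal/mol of margin on 0.6 kcal/mol, eight cases of ten share the sign of the shift, while its size runs from -1.0 kcal/mol to -0.1 kcal/mol. This step's barrier by the rule is 8.9 kcal/mol less 0.6 kcal/mol, which is 8.3 kcal/mol, while the SMD model of acetonitrile gives 8.8 kcal/mol; the gap, 0.5 kcal/mol, lies inside the margin; without the 0.6 kcal/mol of the rule the gap is 0.1 kcal/mol, the smaller of the two: here the 0.6 kcal/mol takes the estimate further off.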